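What could the forecaster see? Only the two drawn molecules, the list of bonds that change, and the question. It saw no energy, no length, no bond order. I start from the same place.

I name the molecules. Partner A is `CC(=O)[C:6]#[N+:1][O-:8]`, which bears N1, C6 and O8, and partner B is `C/[CH:2]=[CH:4]\C#N`, which bears C2 and C4. In partner A an acetyl group hangs on C6, and the chain C6, N1, O8 carries the formal charges, plus on N1 and minus on O8. In partner B the double bond joins C2 and C4. C2 bears a methyl group. C4 bears a cyano group. The two groups stand cis.

Now the bonds. C6-C4 forms. O8-C2 forms. The product as drawn is a ring of five atoms holding C6, N1, O8, C2 and C4. C4-C2 drops to a single bond, and C6-N1 drops from a triple to a double bond. I write the whole thing down once: `CC(=O)[C:6]#[N+:1][O-:8].C/[CH:2]=[CH:4]\C#N>>CC(=O)[C:6]1=[N:1][O:8][C@H:2](C)[C@@H:4]1C#N`.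

Next, the forecast. The forecaster reasoned that the acetyl group pulls electron density out of one molecule and that the cyano group does the same in the other. It reasoned that neither direction of electron flow would therefore be strongly helped. The forecaster thought that a ring closure made in one pericyclic event should keep the cost moderate. It expected the missing match and the bending of a cis alkene to push the barrier toward the upper end of what this kind of addition normally costs.

On the lengths, the forecaster argued that the carbon-carbon bond should be the more developed one. It reasoned that the cyano group would steady the partial charge growing on the neighbouring carbon. The carbon-oxygen contact was expected to trail and to be the longer of the two.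

On the position, the forecaster reasoned that the addition should release energy and that both new bonds would still be stretched at the top. It guessed an early transition state.

That is all it had. Now I go to the calculation, and geometry comes before energy.

I take the carbon-carbon contact. The optimised saddle point has C6-C4 at 2.23 Å at the transition state. The forecast of 2.20 Å for C6-C4 was 0.03 Å too short, which counts as a hit. For scale, the path ends with C6-C4 at 1.53 Å at the product end of the path.

I move to the carbon-oxygen contact. Here the saddle point shows O8-C2 at 2.19 Å at the transition state. On this distance, the forecast of 2.45 Å for O8-C2 was 0.26 Å too long. The finished ring has O8-C2 at 1.46 Å at the product end of the path.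

Lengths alone do not tell me how much bonding is there. I need bond orders, and a convention for them: by bond order is meant the Wiberg bond order in the IAO basis, by charge the IAO charge, at B3LYP-D3(BJ)/def2-SVP. With that fixed, the bond order of C6-C4 at the transition state, 0.30, and that of O8-C2, 0.27, are about the same. The calculation also reports a synchronicity of 0.97 at the transition state. As for the course of the path, the path has a single stage.

How far has the change come? On average the two forming bonds stand at 31% of their change in bond order at the transition state. Regarding the place of the saddle point along the way: the blind forecast that the transition state would be early holds: this is an early transition state.

Now the energies. I fix the convention before any of them: the level is ωB97M-V/def2-TZVP//B3LYP-D3(BJ)/def2-SVP in the gas phase and the energies are given in electronic energy, unless something else is named; a barrier is counted from the separated molecules.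

I ask what the climb is made of. Both molecules must be bent before they can bond. The 19.6 kcal/mol of electronic energy to distort partner A, the 6.4 kcal/mol of electronic energy to distort partner B and the electronic interaction energy of -17.4 kcal/mol between them add up to the barrier of 8.6 kcal/mol in electronic energy above the separated molecules at B3LYP-D3(BJ)/def2-SVP in the gas phase. Between the two bending costs, the electronic distortion energy of partner B at B3LYP-D3(BJ)/def2-SVP in the gas phase, 6.4 kcal/mol, is smaller than that of partner A, 19.6 kcal/mol.

I also want the end of the path. The calculation yields a reaction energy in electronic energy between the separate, relaxed molecules of the two sides at ωB97M-V/def2-TZVP//B3LYP-D3(BJ)/def2-SVP in the gas phase that comes to -48.8 kcal/mol.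

One number is left, the climb itself. The computed result is a 12.7 kcal/mol barrier in electronic energy above the separated molecules at ωB97M-V/def2-TZVP//B3LYP-D3(BJ)/def2-SVP in the gas phase. For the height, the blind forecast of 14.0 kcal/mol for the barrier in electronic energy above the separated molecules at ωB97M-V/def2-TZVP//B3LYP-D3(BJ)/def2-SVP in the gas phase was 1.3 kcal/mol too high, which counts as a hit.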